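Bonds to make and break, with the atoms labelled as in `COc1cccc(/[CH:4]=[CH:7]/[CH2:8][O:1][C:3](C(Cl)(Cl)Cl)=[NH:2])c1>>COc1cccc([C@@H:4]([CH:7]=[CH2:8])[NH:2][C:3](C(Cl)(Cl)Cl)=[O:1])c1`: N2-C4 forms and O1-C8 breaks. The reactant is an imidate on an allyl chain, a single molecule with no partner. O1 links C3 to C8, the methylene end of the chain. C3 carries a trichloromethyl group and a double bond to N2, and N2 bears one hydrogen. C8 is joined to C7, and C7 is joined to C4 by an (E) double bond. C4 bears one hydrogen and a benzene ring, and that ring has a methoxy group meta to C4. The atoms N2, C3, O1, C8, C7 and C4 make up a ring of six atoms at the saddle point, and the calculation finds this ring in a chair shape. In the same step C3-O1 rises to a double bond and N2-C3 drops to a single bond. Along the chain, C7-C4 drops to a single bond and C8-C7 rises to a double bond. The product is an amide with a new stereocentre at C4, which now bears N2, the methoxy-substituted ring, one hydrogen and a vinyl group made up of C7 and C8. This reaction's class has a card (the numbers of one class's reactions, counted together), which rests on 39 reactions of our own computing; each is, as drawn, a [3,3]-sigmatropic rearrangement of an allylic imidate to an amide (the Overman type); they all start from an allyl trifluoroacetimidate with an (E) aryl or hetaryl group, or a (Z) aryl or hetaryl group on the far end carbon of the allyl part, or an allyl trichloroacetimidate with an (E) aryl or hetaryl group on the far end carbon of the allyl part; where a reaction has more than one path, the card counts the one that passes through a chair-shaped saddle point. All energies here are electronic, at ωB97M-V/def2-TZVP//B3LYP-D3(BJ)/def2-SVP in the gas phase, and a barrier is measured from the minimum at the reactant end of the path. The card's median barrier is 32.5 kcal/mol, and eight of ten of its barriers lie between 28.1 kcal/mol and 35.8 kcal/mol. On its own members, one left out at a time, the card's estimate errs by 3.2 kcal/mol on the mean and stays within two kcal/mol for 10% of them. For this reaction the estimate, the median of the other members, is 32.3 kcal/mol. This reaction's calculated barrier is 34.7 kcal/mol. Held against the range that eight in ten of the card's barriers fill, this barrier lies inside it. The estimate came out 2.4 kcal/mol too low, a miss smaller than the card's mean error of 3.2 kcal/mol. At the saddle point, the card has N2-C4 between 2.23 Å and 2.30 Å in eight of ten reactions and estimates 2.26 Å; calculated: 2.27 Å; the card has O1-C8 between 2.05 Å and 2.11 Å in eight of ten reactions and estimates 2.07 Å; calculated: 2.06 Å.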